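`CCC/[C:7](C)=[S+:4]/[O-:5].c1coc(C[C:9]#[CH:3])n1`

Look at the ring of five atoms where the bonds change: C7, S4, O5, C3 and C9. Here is the reaction as drawn, with those atoms labelled: `CCC/[C:7](C)=[S+:4]/[O-:5].c1coc(C[C:9]#[CH:3])n1>>CCC[C@:7]1(C)[S:4][O:5][CH:3]=[C:9]1Cc1ncco1`.

As drawn, from left to right, this step is a 1,3-dipolar cycloaddition of a sulfine (a thiocarbonyl oxide) to an alkyne.

Let's read the left side together. C7 carries a propyl group and a methyl group, and it is double-bonded to S4. S4 has a formal positive charge, and O5, attached to it, has a formal negative charge. In the second molecule, C3 is the terminal carbon of a triple bond to C9, and C9 carries a methylene group that leads to a ring of its own. What has to happen to join these two molecules? Two bonds must form, C7-C9 and O5-C3, and that closes the ring. C7-S4 drops to a single bond. C9-C3 is a triple bond on the left and a double bond on the right.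

So what can you ask? How high is the climb to the saddle point? When someone says "the barrier", is that one number or several? And where does the step end up?

You need a convention before any energy: the level is ωB97M-V/def2-TZVP//B3LYP-D3(BJ)/def2-SVP in the gas phase and the energies are given in electronic energy, unless something else is named; a barrier is counted from the separated molecules. How high, then? The step has a barrier in electronic energy above the separated molecules at ωB97M-V/def2-TZVP//B3LYP-D3(BJ)/def2-SVP in the gas phase that comes to 24.1 kcal/mol.

Now leave the geometries alone and change only the method. With the saddle point and the minima on both sides kept as optimised at B3LYP-D3(BJ)/def2-SVP, the barrier in electronic energy above the separated molecules in the gas phase comes to 13.4 kcal/mol at B3LYP-D3(BJ)/def2-SVP, 24.1 kcal/mol at B3LYP/6-31G(d), 16.6 kcal/mol at M06-2X/6-31G(d) and 24.1 kcal/mol at ωB97M-V/def2-TZVP. What does each change amount to, measured from the level of the geometry itself? Take them one at a time. Set against B3LYP-D3(BJ)/def2-SVP, B3LYP/6-31G(d)//B3LYP-D3(BJ)/def2-SVP raises the barrier, counted from the separated molecules, by 10.7 kcal/mol, both in electronic energy in the gas phase. And the other comparison on that footing? Set against B3LYP-D3(BJ)/def2-SVP, M06-2X/6-31G(d)//B3LYP-D3(BJ)/def2-SVP raises the barrier, counted from the separated molecules, by 3.2 kcal/mol, both in electronic energy in the gas phase.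

Last, change the surroundings of the molecules. Start with one solvent and two models of it. Going from the gas phase to a conductor-like polarizable continuum model of acetonitrile at B3LYP-D3(BJ)/def2-SVP, in electronic energy, raises the barrier, counted from the separated molecules, by 4.4 kcal/mol. Now the other model of that solvent: going from the gas phase to the SMD (solvation model based on density) continuum model of acetonitrile at B3LYP-D3(BJ)/def2-SVP, in electronic energy, raises the barrier, counted from the separated molecules, by 4.2 kcal/mol. The second solvent gets the same two treatments. Going from the gas phase to a conductor-like polarizable continuum model of toluene at B3LYP-D3(BJ)/def2-SVP, in electronic energy, raises the barrier, counted from the separated molecules, by 2.3 kcal/mol. With its other model, going from the gas phase to the SMD (solvation model based on density) continuum model of toluene at B3LYP-D3(BJ)/def2-SVP, in electronic energy, raises the barrier, counted from the separated molecules, by 2.6 kcal/mol.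

Where does the step lead? The step shows a -52.1 kcal/mol reaction energy in electronic energy between the minima at the two ends of the path at B3LYP-D3(BJ)/def2-SVP in the gas phase. The path ends with a -43.6 kcal/mol reaction energy in electronic energy between the minima at the two ends of the path at ωB97M-V/def2-TZVP//B3LYP-D3(BJ)/def2-SVP in the gas phase.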